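Take this step with me, class: `n1c(nc(c2c1[nH]c(CCc1ccccn1)c2)Nc1cccc([C:3]#[CH:2])c1)N.c1c(C[N:7]=[N+:8]=[N-:6])ccc(c1)F>>c1cc(ccc1F)C[n:7]1[n:8][n:6][c:3](-c2cc(ccc2)Nc2c3c(nc(N)n2)[nH]c(c3)CCc2ncccc2)[cH:2]1`. The forecaster thought straight away of the bending: both partners would have to distort strongly before much bonding was repaid. This is a cycloaddition of an azide to a terminal alkyne that gives the 1,4-triazole. Find the labels in the reaction. C2 is the terminal alkyne carbon, C3 is the alkyne carbon on the aryl ring, N7 bears the fluorobenzyl group, and N6 is the terminal azide nitrogen. In the product, C2 is bonded to N7 and C3 to N6.

The forecaster saw the structures, the bonds that change, the method and what was asked, and no number. Put yourself in its seat. How high should this barrier be? The azide would have to lose its near-linearity, and the alkyne would have to bend at both carbons. The forecaster judged neither partner to be activated. It thought the fluorine too remote to matter. It reasoned that aryl conjugation would lower the barrier slightly. It also expected attraction between the large heteroaromatic substrate and the fluorobenzyl ring before reaction. Part of that attraction might be lost at the transition state, and that loss would raise the barrier.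

And the two forming bonds, what should you expect of them? The forecaster expected them to differ in length. It reasoned that the substituted nitrogen N7 would form the shorter bond, the one to C2. It also reasoned that the aryl group on C3 could carry developing charge and let C3-N6 be the longer bond.

Now you can turn to the calculation. The origin of energies and coordinates is a neural network potential, OrbMol v2. The potential imitates ωB97M-V/def2-TZVPD. A small network taught on like steps at the potential's target DFT level corrected geometries and energies alike. For everything that follows, gas-phase electronic energy is meant, counted from the two partners' complex.

What is the barrier, then? The calculation finds an activation barrier of 24.4 kcal/mol; the blind guess of 22.0 kcal/mol for the barrier came out 2.4 kcal/mol too low. Across the whole step you have a -71.0 kcal/mol reaction energy from one end of the path to the other. The start is one located arrangement of the partners, in one conformer, which need not be the lowest.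

Next, look inside the saddle point, and here you need one definition: bond orders (Wiberg) and charges stem from GFN2-xTB. Take the alkyne and the azide units themselves. There you find a C2-C3 bond order of 2.54 in the transition structure, an N7-N8 bond order of 1.47 and an N8-N6 bond order of 2.10. What about the new bonds? They carry a C2-N7 bond order of 0.26 and a C3-N6 bond order of 0.24. For comparison, the triazole ring has C2-N7 at 1.35 Å at the path's end and C3-N6 at 1.36 Å at the path's end.

Now take the distance C2-N7 itself. The computed structure has a C2-N7 length of 2.12 Å at the saddle; the guess of 2.08 Å for C2-N7 turned out 0.04 Å too short. What of its partner, C3-N6? The same geometry gives C3-N6 measuring 2.22 Å at the saddle point; the forecast of 2.30 Å for C3-N6 lay 0.08 Å too long.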